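`C[Si](C)(C)[CH:3]=[N+:2]=[N-:7].COC(=O)[C:8]#[C:9]C(F)(F)F`

Which bonds have to be made and broken among C3, N2, N7, C8 and C9 in `C[Si](C)(C)[CH:3]=[N+:2]=[N-:7].COC(=O)[C:8]#[C:9]C(F)(F)F>>COC(=O)[C:8]1=[C:9](C(F)(F)F)[N:7]=[N:2][C@@H:3]1[Si](C)(C)C`?

The step drawn here, read from left to right, is a 1,3-dipolar cycloaddition of a diazo compound to an alkyne.

Two bonds form, C3-C8 and N7-C9. No bond breaks outright in the drawn structures. C3-N2 drops to a single bond, and C8-C9 drops to a double bond.

What does the first molecule bring to these bonds? It is trimethylsilyldiazomethane, built around a chain of three atoms: C3, N2 and N7. C3 bears one hydrogen and a trimethylsilyl group, and it is double-bonded to N2. N2 carries a formal positive charge. N7, at the open end of the chain, carries a formal negative charge.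

What does the second molecule bring? It is an alkyne with a different group on each end of its triple bond. C8 bears a methyl ester group, attached through the carbonyl carbon, and C9 bears a trifluoromethyl group.

Which end of the chain meets which end of the triple bond? As drawn, C3, the carbon with the trimethylsilyl group, is joined to C8, the carbon with the ester group. N7 is joined to C9, the carbon with the trifluoromethyl group.

What is new in the product? A ring of five atoms runs through C3, C8, C9, N7 and N2. C3 is now a ring carbon with a defined configuration, bearing its hydrogen and its trimethylsilyl group. The formal charges on N2 and N7 are gone.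

Gas phase, electronic energies, barriers from the separated molecules; the geometries come from B3LYP-D3(BJ)/def2-SVP.

1.3 kcal/mol at B3LYP-D3(BJ)/def2-SVP, 5.3 kcal/mol at B3LYP-D3(BJ)/def2-TZVP: this step's barrier moves by +4.0 kcal/mol between the two.

That move has a median of +2.8 kcal/mol in its class (226 steps computed alike) and runs from +1.8 kcal/mol to +4.6 kcal/mol in eight of ten: this step lies inside that span.

For a next step of this class computed alike: add the class's median to the barrier at B3LYP-D3(BJ)/def2-SVP and allow for 1.8 kcal/mol: so near the sum came to the barrier at B3LYP-D3(BJ)/def2-TZVP in eight of ten or more of these steps.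

For this step too the sum came within the allowance: 4.1 kcal/mol, 1.2 kcal/mol from its barrier at B3LYP-D3(BJ)/def2-TZVP.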